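All four paths you are about to meet share their starting molecules. Begin by reading those. The diene is `COC/[CH:3]=[CH:4]/[CH:6]=[CH2:9]`, with a methoxymethyl group on C3 and a methylene end at C9. The dienophile is `C/[CH:2]=[CH:1]/[N+](=O)[O-]`, with a methyl group on C2 and a nitro group on C1. What happens to them on every path? C9 and C3, the two ends of the diene, each take a new bond to one carbon of the dienophile. C6-C4 rises to a double bond. C4-C3 and C9-C6 each drop to a single bond, and C2-C1 drops to a single bond too. The product in each case is a six-membered carbon ring with one double bond. At the transition state the reacting atoms form a ring of six atoms.

Where, then, is the fork? It lies in which end of the diene meets which carbon. Here is the ortho pairing: `COC/[CH:3]=[CH:4]/[CH:6]=[CH2:9].C/[CH:2]=[CH:1]/[N+](=O)[O-]>>COC[C@@H:3]1[CH:4]=[CH:6][CH2:9][C@H:2](C)[C@H:1]1[N+](=O)[O-]`. C9-C2 and C3-C1 are the new bonds, and the carbon with the methoxymethyl group ends up next to the carbon with the nitro group. Here is the meta pairing: `COC/[CH:3]=[CH:4]/[CH:6]=[CH2:9].C/[CH:2]=[CH:1]/[N+](=O)[O-]>>COC[C@H:3]1[CH:4]=[CH:6][CH2:9][C@H:1]([N+](=O)[O-])[C@H:2]1C`. Now C9-C1 and C3-C2 are the new bonds, and the carbon with the methoxymethyl group ends up next to the carbon with the methyl group. Each pairing goes by two names, exo and endo, with the nitro group as the reference group. That gives you four paths: exo ortho, endo ortho, exo meta and endo meta.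

Three questions stay open. How long are the new bonds at each transition state? How high is each barrier? And does any one path stand alone?

Before you follow the paths, a word on how progress is gauged: by bond order is meant the Wiberg bond order in the IAO basis, at B3LYP-D3(BJ)/def2-SVP. Start with the ortho pairing, where the optimised structure shows lengths of 2.10 Å for C9-C2 and 2.46 Å for C3-C1 at the transition state of the exo ortho path, and on average the two forming bonds stand at 33% of their change in bond order. Its endo partner has lengths of 2.14 Å for C9-C2 and 2.40 Å for C3-C1 at the transition state of the endo ortho path, and on average the two forming bonds stand at 33% of their change in bond order. Now go over to the meta pairing. Here you meet lengths of 2.34 Å for C9-C1 and 2.15 Å for C3-C2 at the transition state of the exo meta path, and on average the two forming bonds stand at 36% of their change in bond order. Its endo partner has lengths of 2.28 Å for C9-C1 and 2.22 Å for C3-C2 at the transition state of the endo meta path, and on average the two forming bonds stand at 34% of their change in bond order.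

Now to the energies, where the level is ωB97M-V/def2-TZVP//B3LYP-D3(BJ)/def2-SVP in the gas phase, the energies are given in electronic energy and a barrier is counted from the separated molecules, unless something else is named. How high are the four barriers? The calculation places them like this, in rising order of the barrier in electronic energy above the separated molecules at ωB97M-V/def2-TZVP//B3LYP-D3(BJ)/def2-SVP in the gas phase: the exo ortho path, 14.3 kcal/mol, and the endo ortho path, 14.4 kcal/mol, about the same; the exo meta path, 16.0 kcal/mol; the endo meta path, 18.1 kcal/mol. What of the two ortho paths, with their shared bonds? The barrier in electronic energy above the separated molecules at ωB97M-V/def2-TZVP//B3LYP-D3(BJ)/def2-SVP in the gas phase of the endo ortho path and that of the exo ortho path lie 0.1 kcal/mol apart, which counts as about the same. The exo ortho path and the endo ortho path lie too close to name a winner. Keep the name exo and change the pairing, and you find that the barrier in electronic energy above the separated molecules at ωB97M-V/def2-TZVP//B3LYP-D3(BJ)/def2-SVP in the gas phase of the exo ortho path lies 1.7 kcal/mol below that of the exo meta path. Change both, and the barrier in electronic energy above the separated molecules at ωB97M-V/def2-TZVP//B3LYP-D3(BJ)/def2-SVP in the gas phase of the exo ortho path lies 3.8 kcal/mol below that of the endo meta path.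

What about the transition states themselves? Where do they stand along their paths? The transition state is early in all four paths. How even are the two new bonds at each of them? In rising order of the synchronicity at the transition state: the exo ortho path, 0.71, and the endo ortho path, 0.75, about the same; the exo meta path, 0.86, and the endo meta path, 0.89, about the same. Which of the two new bonds has come further on the exo ortho path? At the transition state of the exo ortho path, C9-C2 is further along than C3-C1.

Last, look at the product side. In rising order of the reaction energy in electronic energy between the separate, relaxed molecules of the two sides at ωB97M-V/def2-TZVP//B3LYP-D3(BJ)/def2-SVP in the gas phase: the exo ortho path, -49.0 kcal/mol, and the exo meta path, -48.9 kcal/mol, about the same; the endo ortho path, -47.7 kcal/mol, and the endo meta path, -47.3 kcal/mol, about the same. Does the reaction energy go along with the barrier here? Among the four paths, in two of the three pairs that differ in both, the lower barrier in electronic energy above the separated molecules at ωB97M-V/def2-TZVP//B3LYP-D3(BJ)/def2-SVP in the gas phase goes with the lower reaction energy between the separate, relaxed molecules of the two sides, in the other one with the higher: the two do not go one way together; in two further pairs the barrier differs though the reaction energy does not.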